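Study notes on one step. The forecaster saw the structures, the bonds that change, the level and the medium, and it saw none of the calculation's numbers. The step as drawn: `CC(=O)[C:7]([C:9](C)=[O:5])=[C:2]=[O:10].FC(F)(F)[CH:1]=[O:3]>>CC(=O)[C:7]1=[C:9](C)[O:5][C@H:1](C(F)(F)F)[O:3][C:2]1=[O:10]`. As drawn, from left to right, this step is a [4+2] cycloaddition of an alpha-oxoketene with a carbonyl compound to a 1,3-dioxin-4-one. Partner A is `CC(=O)[C:7](=[C:2]=[O:10])[C:9](C)=[O:5]`, which bears C2, O5, C7, C9 and O10, and partner B is `[O:3]=[CH:1]C(F)(F)F`, which bears C1 and O3.

In partner A, C7 is bonded to three carbons: C2 of the ketene, C9 of one acetyl group and the carbonyl carbon of the other acetyl group. O5 is the carbonyl oxygen on C9, and O10 is the ketene oxygen on C2. In partner B, C1 carries one hydrogen and the trifluoromethyl group, and O3 is double-bonded to C1. Two bonds form, O5-C1 and C2-O3. C9-C7 rises to a double bond, while O5-C9, C7-C2 and C1-O3 each drop to a single bond. The drawn product holds a six-membered ring, with the acetyl group still on C7 and the methyl group still on C9.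

The forecaster expected O3 to find an easy target in C2 because the acetyl group on C7 would drain electron density from the chain. It reasoned that the trifluoromethyl group should pull C1 toward the incoming O5. The forecaster judged that the matching ends of the two partners would keep the barrier down. The forecaster reasoned that forming two strong carbon-oxygen bonds should release a great deal of energy, and that the transition state should sit early on the path.

Now the calculation, starting from the saddle point. The path runs in one stage, and the saddle point has a single imaginary frequency of 216i cm-1. Of the stretching of the two forming bonds in the imaginary mode, O5-C1 makes up 32%. For the oxygen on partner A, the optimised structure has an O5-C1 distance of 1.98 Å at the transition state, and the closed ring has an O5-C1 distance of 1.41 Å at the product end of the path. The blind forecast of 2.10 Å for O5-C1 at the transition state came out 0.12 Å too long, which counts as a hit. Over at the ketene carbon, the structure has a C2-O3 distance of 2.12 Å, and the closed ring has a C2-O3 distance of 1.39 Å at the product end of the path. The blind forecast of 1.85 Å for C2-O3 at the transition state came out 0.27 Å too short.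

How far have the bonds come? Charges are IAO charges and bond orders are Wiberg bond orders in the IAO basis, at B3LYP-D3(BJ)/def2-SVP. The two new contacts carry a bond order of 0.28 for O5-C1 at the transition state and a bond order of 0.19 for C2-O3. The bonds already present in the partners stand at a bond order of 1.60 for O5-C9, a bond order of 1.37 for C7-C2 and a bond order of 1.65 for C1-O3. O5-C1 has made 28% of its change in bond order, and C2-O3 has made 19% of its change in bond order. On average the two forming bonds stand at 24% of their change in bond order. The blind forecast that the transition state would be early holds: this is an early transition state.

Next, the charge. Partner A has given up 0.08 e of charge at the transition state, and partner B has taken up 0.08 e of charge at the transition state. O5 carries a charge of -0.46 e on O5 at the reactant end of the path and then a charge of -0.40 e on O5 at the transition state. O3 carries a charge of -0.36 e on O3 at the reactant end of the path and then a charge of -0.43 e on O3 at the transition state. On the frontier orbitals, the gap from the HOMO of partner B to the LUMO of partner A at B3LYP-D3(BJ)/def2-SVP, 6.3 eV, is larger than the gap from the HOMO of partner A to the LUMO of partner B at B3LYP-D3(BJ)/def2-SVP, 5.0 eV.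

Energies next: what follows is electronic energy with zero-point energy at ωB97M-V/def2-TZVP on geometries from B3LYP-D3(BJ)/def2-SVP in the gas phase wherever nothing else is named, with each barrier counted from the separated molecules. Bending the partners into their saddle-point shapes comes first in my notes, and the electronic distortion energy of partner A at B3LYP-D3(BJ)/def2-SVP in the gas phase, 12.1 kcal/mol, is larger than that of partner B, 5.1 kcal/mol. Against that cost stands an electronic interaction energy of -19.7 kcal/mol between the two distorted partners at the transition state at B3LYP-D3(BJ)/def2-SVP in the gas phase. Across the whole step the calculation gives a -26.0 kcal/mol reaction energy in electronic energy with zero-point energy between the separate, relaxed molecules of the two sides at ωB97M-V/def2-TZVP//B3LYP-D3(BJ)/def2-SVP in the gas phase. For the climb itself, on the geometries optimised at B3LYP-D3(BJ)/def2-SVP, the saddle point's and those of the minima on both sides, the barrier in electronic energy with zero-point energy above the separated molecules in the gas phase comes to 5.3 kcal/mol at B3LYP-D3(BJ)/def2-TZVP, 3.6 kcal/mol at ωB97X-D/def2-SVP, 9.2 kcal/mol at ωB97X-D/def2-TZVP and 5.7 kcal/mol at ωB97M-V/def2-TZVP. The blind forecast of 9.0 kcal/mol for the barrier in electronic energy with zero-point energy above the separated molecules at ωB97M-V/def2-TZVP//B3LYP-D3(BJ)/def2-SVP in the gas phase came out 3.3 kcal/mol too high.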